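Notes to self on one step. Start with the groups around each reacting atom in the reaction as drawn: `C[N-:3][N+:4]#[C:6]c1ccc(F)cc1.CO[C:1]#[C:8]C>>CO[c:1]1[n:3](C)[n:4][c:6](-c2ccc(F)cc2)[c:8]1C`.

The left partner, `C[N-:3][N+:4]#[C:6]c1ccc(F)cc1`, is a chain of three atoms, N3, then N4, then C6. N3 carries the methyl group and the formal negative charge. N4 has no substituent of its own and carries the formal positive charge, and it is joined to C6 by a triple bond. C6 carries the para-fluorophenyl ring. The other partner, `CO[C:1]#[C:8]C`, is a short alkyne: C1 and C8 are joined by a triple bond, C1 carries the methoxy group through its oxygen, and C8 carries a methyl group.

The product, `CO[c:1]1[c:8](C)[c:6](-c2ccc(F)cc2)[n:4][n:3]1C`, is drawn with a five-membered ring. Its ring atoms, in order, are C1, N3, N4, C6 and C8. In that ring the methoxy-bearing C1 is bonded to the methyl-bearing N3, and the methyl-bearing C8 is bonded to C6, which keeps the para-fluorophenyl ring. Two bonds form: C6-C8 and N3-C1. The three links N3 to N4, N4 to C6 and C1 to C8 stay in the ring as drawn.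

The step drawn here, read from left to right, is a 1,3-dipolar cycloaddition of a nitrile imine to an alkyne.

For everything below, unless the sentence names something else, read every energy as electronic energy at B3LYP-D3(BJ)/def2-SVP in the gas phase and every barrier as measured from the complex of the two partners. Likewise, by bond order is meant the Wiberg bond order in the IAO basis, by charge the IAO charge.

The structures leave several things open, and the path is where to read them. Walking along it from the reactant end, the atoms to watch are C6 with C8 and N3 with C1, and at 3% of the stretch of the path in which the bonds change, the electronic energy at B3LYP-D3(BJ)/def2-SVP in the gas phase is 9.6 kcal/mol above the complex of the two partners, with C6-C8 at 2.63 Å (bond order 0.07), N3-C1 at 2.55 Å (0.08).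

How high is the top of the path? The calculation finds an 11.9 kcal/mol barrier at B3LYP-D3(BJ)/def2-SVP in the gas phase, in electronic energy, above the complex of the two partners. Beside that stands a 13.6 kcal/mol barrier at ωB97M-V/def2-TZVP//B3LYP-D3(BJ)/def2-SVP in the gas phase, in electronic energy, above the complex of the two partners.

Where does the transition state lie? 19% of the stretch of the path in which the bonds change lies before the transition state.

How far have the two forming bonds moved in bond order there? The two forming bonds have made 15% of their change in bond order at the transition state, on average: by that measure (under 40% early, over 60% late) it is early; where it lies on the way, in per cent of the stretch, is another measure.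

Do C6-C8 and N3-C1 change together or one after the other? Along the path C6-C8 and N3-C1 change together. The path runs in one stage.

At what point of the stretch is each of them half changed? C6-C8 is half changed at 48% of the stretch of the path in which the bonds change, and N3-C1 is half changed at 52% of that stretch.

Now C6-C8 and N3-C1 once more, and at 98% of the stretch of the path in which the bonds change, the electronic energy at B3LYP-D3(BJ)/def2-SVP in the gas phase is 87.5 kcal/mol below the complex of the two partners, with C6-C8 at 1.49 Å (bond order 1.21), N3-C1 at 1.42 Å (1.14). At 98% of that stretch the path is not yet at its end: the energy there lies 20.8 kcal/mol above the minimum at the product end of the path. The calculation gives a reaction energy of -108.3 kcal/mol at B3LYP-D3(BJ)/def2-SVP in the gas phase, in electronic energy, between the minima at the two ends of the path.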